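Two bonds have to be made in `Cl[C:7](=[CH2:8])[CH:5]=[O:9].C1CO[CH:4]=[CH:2]C1>>Cl[C:7]1=[CH:5][O:9][C@H:2]2CCCO[C@H:4]2[CH2:8]1`, C8-C4 and O9-C2, and none is drawn as lost outright. The step drawn here, read from left to right, is a hetero-Diels-Alder reaction of a heterodiene with an alkene. The heterodiene `[CH2:8]=[C:7](Cl)[CH:5]=[O:9]` is an open chain of four atoms, C8, C7, C5 and O9, with a double bond at each end. C8 is a terminal methylene carbon, C7 bears the chlorine, and C5 is the aldehyde carbon, which bears one hydrogen and is doubly bonded to O9. The alkene `[CH:2]1=[CH:4]OCCC1` is a six-membered cyclic enol ether whose double bond is C4-C2. C4 bears one hydrogen and is bonded to the ring oxygen; C2 bears one hydrogen and is bonded to a ring methylene carbon. C8-C7 drops to a single bond, C5-O9 drops to a single bond and C4-C2 drops to a single bond, while C7-C5 rises to a double bond. At the transition state the six reacting atoms form a ring, and its shape is exo. The product `Cl[C:7]1=[CH:5][O:9][C@H:2]2CCCO[C@H:4]2[CH2:8]1` holds a new six-membered ring that shares C4-C2 with the ring of the alkene; C4 now bears C8, and C2 now bears O9. Measured from the separated molecules, the two barriers share one level, B3LYP-D3(BJ)/def2-SVP, which also gave geometries and harmonic frequencies; each gas counts as ideal, 1 atm, 298.15 K; in this class two molecules meet at the saddle point. The Gibbs free energy of activation is the electronic barrier plus the changes in zero-point energy and thermal enthalpy, plus the entropy term, which is minus the temperature times the change in entropy. This step's barrier is 20.3 kcal/mol in electronic energy and 34.9 kcal/mol in free energy: a correction of +14.6 kcal/mol. Taken alone the entropy term amounts to +13.8 kcal/mol; joining two freely moving molecules into one unit at the saddle point trades translation and rotation for vibration. In the 153 steps counted for this class the median correction is +14.6 kcal/mol, four in five from +13.8 kcal/mol to +15.5 kcal/mol; this step's correction lies inside that range. Adding 14.6 kcal/mol to the electronic barrier of each of these steps gave the one in free energy to within 0.9 kcal/mol in at least four cases in five: the margin to keep. Checked on this step itself: 34.9 kcal/mol from the rule, 34.9 kcal/mol from the calculation, a distance of 0.0 kcal/mol, inside the margin. This step's electronic barrier is better taken from ωB97M-V/def2-TZVP, which on the same geometries gives 27.5 kcal/mol.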